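Question: for the step `c1(Cl)[cH:8][cH:9][c:5](cc1)NC1C(=O)c2cccnc2C(=O)C=1.[CH3:7]>>[C:5]1([C@@H:9]([CH:8]=C(Cl)C=C1)[CH3:7])NC1C(=O)c2c(nccc2)C(=O)C=1`, how high is the barrier, and how long is the new carbon-carbon bond at the transition state?

The forecaster could see the structures, the bonds that change, the level and the medium; it could see no number of the calculation. The change drawn is an attack of a small carbon radical on a carbon of a six-membered aromatic ring. In the substrate, C9 is a ring carbon that carries a hydrogen and is bonded to C5 and C8. C5 bears the nitrogen, and the chlorine stands on the ring carbon next to C8. The methyl radical brings C7. In the product, C9-C7 is a new bond, C9 carries the methyl group and a hydrogen, and C5-C9 and C9-C8 are drawn as single bonds. No bond breaks.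

The forecaster pictured the new sigma bond offsetting the partial loss of ring delocalisation. It reasoned that attack at C9 would put spin on C5, where the nitrogen lone pair could stabilise it. The forecaster expected the quinone-type group on that nitrogen to offer further delocalisation. The chlorine should give slight stabilisation, and the mildly nucleophilic methyl radical should find the ring somewhat electron-poor. The forecaster reasoned that a weak dispersion attraction to the large pi system would lower the energy as well. It concluded that the barrier should stand a little below that of methyl addition to a plain benzene ring. The forecaster expected an early transition state and a long C9-C7 bond.

Gas-phase electronic energy is meant, counted from the isolated molecules. Both geometries and energies are those of OrbMol v2, a neural network potential. The step comes with a -17.9 kcal/mol reaction energy between the separated, relaxed molecules of the two sides. The calculation puts it at an 8.2 kcal/mol barrier. The blind guess of 7.0 kcal/mol for the barrier lay 1.2 kcal/mol too low. One initial conformer lies behind the barrier.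

Now the geometry. The ring of the substrate shows a C5-C9 distance of 1.39 Å at the reactant end of the path and C9-C8 at 1.38 Å at the path's start. Next come C5-C9 at 1.41 Å at the transition state and C9-C8 at 1.41 Å at the saddle. The computed ring then has a C5-C9 separation of 1.50 Å at the product end and C9-C8 at 1.50 Å in the path's last minimum, beside C9-C7 measuring 1.55 Å at the product end. The new bond itself shows C9-C7 at 2.22 Å at the saddle. The guess of 2.30 Å for C9-C7 proved 0.08 Å too long. The potential approximates ωB97M-V with def2-TZVPD. The energy of the separated reactants was raised by four tenths of a kcal/mol, to agree with DFT on related steps.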